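`CS[C:4](=[S:1])[O:8][c:6]1cccc(C2CC2)c1`

The bonds to be made and broken are C6-S1 and C6-O8, in the reaction as drawn: `CS[C:4](=[S:1])[O:8][c:6]1cccc(C2CC2)c1>>CS[C:4]([S:1][c:6]1cccc(C2CC2)c1)=[O:8]`. As drawn, from left to right, this step is a 1,3 shift of an aryl group from oxygen to sulfur in O-aryl thiono compounds. The reactant is a dithiocarbonate. Its central carbon, C4, carries three heteroatoms: the thione sulfur S1 by a double bond, the oxygen O8 by a single bond, and the sulfur of a methylthio group by a single bond. O8 links C4 to C6, a carbon of a benzene ring. Both ring carbons flanking C6 bear hydrogen, and a cyclopropyl group stands on the ring meta to C6. The atoms S1, C4 and O8 make up a three-atom unit, and C6 is attached to its oxygen end in the reactant. Read from left to right, C6-O8 breaks and C6-S1 forms at the sulfur end of that unit. Within the unit, O8-C4 rises to a double bond and C4-S1 drops to a single bond. The product, an isomer of the reactant, is new in its carbonyl group at C4 and in its aryl group on S1, which now links C4 to C6. The class here is one where one molecule passes through the saddle point; the barriers stand above the reactant at its lowest located minimum, and B3LYP-D3(BJ)/def2-SVP supplied energies, geometries and harmonic frequencies, for an ideal gas at 298.15 K and 1 atm. A Gibbs free energy of activation adds to the electronic barrier the changes in zero-point energy, thermal enthalpy and, times minus the temperature, entropy. On this step a correction of -0.9 kcal/mol links the electronic barrier, 40.5 kcal/mol, to the barrier in free energy, 39.6 kcal/mol. Four in five corrections among 253 counted steps of this class fall between -1.8 kcal/mol and -0.4 kcal/mol; the median is -1.1 kcal/mol; the step told here lies inside that range. The class's lesson for a further step: electronic barrier less 1.1 kcal/mol for the barrier in free energy; a margin of 0.7 kcal/mol covered at least four in five counted steps. What the median correction gives here, 39.4 kcal/mol, misses the computed 39.6 kcal/mol by 0.2 kcal/mol: inside the margin.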